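The question is which bonds change between the labelled atoms of `C/[N:3]=[C:9](\c1ccc(-c2ccco2)cc1)[N:7]=[N+:5]=[N-:8]>>C[n:3]1[c:9](-c2ccc(-c3ccco3)cc2)[n:7][n:5][n:8]1`, and what the calculation gives for the barrier of this step. As drawn, from left to right, this step is an azide-tetrazole ring closure. N3 carries a methyl group and is double-bonded to C9. C9 also carries a benzene ring and the azide chain, which is joined to it through N7. The benzene ring bears, para to C9, a furan ring bonded through the carbon next to its oxygen. The azide chain runs from N7 through N5 to the terminal N8, with a formal positive charge on N5 and a formal negative charge on N8. N3 and N8 share no bond in the reactant; the path between them runs through C9, N7 and N5. N3-N8 forms. It is the one new bond, and it closes a five-membered ring of N3, C9, N7, N5 and N8, four nitrogens and one carbon. The product is a tetrazole with no formal charges, with the methyl group on ring nitrogen N3 and the benzene ring on C9. Written with localised bonds, the ring shows that N3-C9 and N7-N5 each drop to a single bond and C9-N7 rises to a double bond. Every structure stays as optimised in the gas phase; a solvent model changes the energy alone; the level is B3LYP-D3(BJ)/def2-SVP throughout, and the kind of energy is electronic; a barrier is counted from the reactant at its lowest located minimum. This step has a barrier of 12.9 kcal/mol in the gas phase and one of 12.3 kcal/mol in a conductor-like polarizable continuum model of acetonitrile: a change of -0.6 kcal/mol. Across the 414 steps counted in this class, the shifts centre on a median of -1.2 kcal/mol, with eight of ten inside -1.8 kcal/mol to -0.5 kcal/mol; this step belongs to those counted and lies within that span. Should a further step of the class come up, the class's rule gives that step's barrier in the conductor-like model of acetonitrile as the one in the gas phase less 1.2 kcal/mol, plus or minus 0.7 kcal/mol, the farthest that the span runs from its median; that margin is on the change of medium alone; at 0.7 kcal/mol the margin is over half of the median's 1.2 kcal/mol: the rule says which way the barrier shifts rather than how far. On the present step 12.9 kcal/mol less 1.2 kcal/mol comes out at 11.7 kcal/mol, beside 12.3 kcal/mol computed in the conductor-like model of acetonitrile, so that 0.6 kcal/mol lies between the two, inside the margin; the barrier in the gas phase, left as it is, lies just as far from the value computed in the conductor-like model of acetonitrile, 0.6 kcal/mol.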